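I start with what sits on the reacting atoms in `CO[C:1](=[CH2:4])[O:7][CH2:8][C:3]#[C:2]c1cccc(F)c1>>CO[C:1]([CH2:4][C:2](c1cccc(F)c1)=[C:3]=[CH2:8])=[O:7]`. C1 carries a methoxy group, O7 and a double bond to the methylene end C4. O7 leads on to C8, a methylene group. C8 is tied to the alkyne carbon C3. C2, the other alkyne carbon, bears an aryl ring with a fluorine meta to the point of attachment.

I commit to the bond changes. C4-C2 forms. O7-C8 breaks. C1-O7 rises to a double bond. C4-C1 drops to a single bond. C8-C3 rises to a double bond. C2-C3 drops from a triple to a double bond. The reacting atoms form a ring of six atoms at the transition state.

As drawn, from left to right, this step is a propargyl Claisen-type [3,3]-sigmatropic rearrangement to an allene.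

How high is the barrier? I go through the forecaster's reasoning. The forecaster reasoned that the methoxy group on C1 would help C4 attack C2. It reasoned that the aryl ring on C2 would support the carbon under attack. The forecaster judged that bending the linear alkyne would cost somewhat more than distorting an allyl group. The forecaster concluded that the barrier would come out a little below that of a plain propargyl case.

Energies need a frame. The setting, unless another is named: electronic energy, ωB97M-V/def2-TZVP//B3LYP-D3(BJ)/def2-SVP, the gas phase, with a barrier measured from the reactant at its lowest located minimum.

The calculation places the saddle point at a 27.0 kcal/mol barrier above the reactant at its lowest located minimum, in electronic energy at ωB97M-V/def2-TZVP//B3LYP-D3(BJ)/def2-SVP in the gas phase. The blind forecast of 26.0 kcal/mol for the barrier in electronic energy above the reactant at its lowest located minimum at ωB97M-V/def2-TZVP//B3LYP-D3(BJ)/def2-SVP in the gas phase came out 1.0 kcal/mol too low, which counts as a hit.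

That is one kind of energy. I move to the next one. Now I write down a 25.1 kcal/mol barrier above the reactant at its lowest located minimum, in electronic energy with zero-point energy at ωB97M-V/def2-TZVP//B3LYP-D3(BJ)/def2-SVP in the gas phase.

The enthalpy of activation is the heat content of the saddle point minus that of the reactant: electronic energy plus zero-point and thermal terms, with no entropy term. For this step I note a 25.0 kcal/mol barrier above the reactant at its lowest located minimum, in enthalpy at ωB97M-V/def2-TZVP//B3LYP-D3(BJ)/def2-SVP in the gas phase.

Next I take a 26.4 kcal/mol barrier above the reactant at its lowest located minimum, in free energy (harmonic, 1 atm) at ωB97M-V/def2-TZVP//B3LYP-D3(BJ)/def2-SVP in the gas phase. The other standard state brings a 26.4 kcal/mol barrier above the reactant at its lowest located minimum, in free energy (harmonic, 1 M) at ωB97M-V/def2-TZVP//B3LYP-D3(BJ)/def2-SVP in the gas phase. With the low modes treated differently, I read a 25.6 kcal/mol barrier above the reactant at its lowest located minimum, in free energy (low modes after Grimme, 1 atm) at ωB97M-V/def2-TZVP//B3LYP-D3(BJ)/def2-SVP in the gas phase. The final entry is a 25.6 kcal/mol barrier above the reactant at its lowest located minimum, in free energy (low modes after Grimme, 1 M) at ωB97M-V/def2-TZVP//B3LYP-D3(BJ)/def2-SVP in the gas phase.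

Now I keep the geometries and change the method. The barrier in electronic energy above the reactant at its lowest located minimum in the gas phase, always with the saddle point and the minima on both sides as optimised at B3LYP-D3(BJ)/def2-SVP, comes to 22.5 kcal/mol at B3LYP-D3(BJ)/def2-SVP, 21.5 kcal/mol at B3LYP-D3(BJ)/def2-TZVP, 26.3 kcal/mol at ωB97X-D/6-311+G(d,p), 28.2 kcal/mol at ωB97X-D/def2-SVP and 27.0 kcal/mol at ωB97M-V/def2-TZVP. Measured against the geometry's own level, going from B3LYP-D3(BJ)/def2-SVP to ωB97X-D/6-311+G(d,p)//B3LYP-D3(BJ)/def2-SVP, in electronic energy in the gas phase, raises the barrier, counted from the reactant at its lowest located minimum, by 3.8 kcal/mol. Likewise, going from B3LYP-D3(BJ)/def2-SVP to ωB97X-D/def2-SVP//B3LYP-D3(BJ)/def2-SVP, in electronic energy in the gas phase, raises the barrier, counted from the reactant at its lowest located minimum, by 5.7 kcal/mol.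

Where does the step lead? The forecaster expected the step to release energy. It reasoned that a true ester carbonyl in place of the double bond bearing two oxygens would be a large gain. It assumed that the change from alkyne to aryl allene would roughly cancel out.

The path ends at a reaction energy that comes to -40.7 kcal/mol between the minima at the two ends of the path, in electronic energy at ωB97M-V/def2-TZVP//B3LYP-D3(BJ)/def2-SVP in the gas phase. The geometry's own level has a reaction energy that comes to -41.9 kcal/mol between the minima at the two ends of the path, in electronic energy at B3LYP-D3(BJ)/def2-SVP in the gas phase. I also note a reaction energy that comes to -38.2 kcal/mol between the reactant and the product, each at its lowest located minimum, in electronic energy at ωB97M-V/def2-TZVP//B3LYP-D3(BJ)/def2-SVP in the gas phase. The blind forecast of -29.0 kcal/mol for the reaction energy in electronic energy between the reactant and the product, each at its lowest located minimum at ωB97M-V/def2-TZVP//B3LYP-D3(BJ)/def2-SVP in the gas phase came out 9.2 kcal/mol too high.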